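The bonds to be made and the bonds to be altered carry their atom labels in the reaction as drawn, `[CH:6]#[N+:8][CH2-:3].C=CC(=O)[CH:1]=[CH2:2]>>C=CC(=O)[C@H:1]1[CH:6]=[N:8][CH2:3][CH2:2]1`. As drawn, from left to right, this step is a 1,3-dipolar cycloaddition of a nitrile ylide to an alkene. Two bonds form, C6-C1 and C3-C2, both between carbon atoms, and no bond breaks outright. C1-C2 drops to a single bond. The three-atom partner is the parent nitrile ylide. Its chain runs from C6, which bears one hydrogen and a triple bond to nitrogen, through N8, which carries the formal positive charge, to C3, a methylene end with the formal negative charge. No substituent stands on any of these three atoms. The other partner is divinyl ketone, a carbonyl carbon flanked by two vinyl groups. One of these vinyl groups reacts: C1 is its inner carbon, joined to the carbonyl carbon and bearing one hydrogen, and C2 is its methylene end. The second vinyl group and the carbonyl oxygen stand unchanged in the product. So C6 is joined to the carbon next to the carbonyl group, and C3 to the outer carbon of the alkene. The product has a new five-membered ring of C1, C6, N8, C3 and C2, with nitrogen as its one heteroatom. The carbon-nitrogen link drawn triple in the ylide is drawn double there, and both formal charges are gone. C1 is now a stereocentre, drawn as one enantiomer, and carries the carbonyl group with its vinyl group. The geometries come from B3LYP-D3(BJ)/def2-SVP; the barriers, electronic energies in the gas phase, count from the complex of the two partners. From the separated molecules this step's barrier at B3LYP-D3(BJ)/def2-SVP reads -2.8 kcal/mol: the minus sign means that the saddle point lies below them; they first bind to a complex 7.3 kcal/mol below them, and from that complex the barriers here are counted. One caution: in a basis of this size each partner borrows the other's basis functions once the two are close, which lowers the complex and the transition state by a few kcal/mol against the separated molecules (basis-set superposition). 4.5 kcal/mol at B3LYP-D3(BJ)/def2-SVP, 5.8 kcal/mol at ωB97M-V/def2-TZVP: this step's barrier moves by +1.3 kcal/mol between the two. Eight of ten of the 193 steps of its class computed alike show a move between +0.5 kcal/mol and +1.9 kcal/mol, with a median of +1.3 kcal/mol: this step lies inside that span. Add the class's median to a barrier at B3LYP-D3(BJ)/def2-SVP: in eight of ten or more of these steps the sum lay within 0.8 kcal/mol of the barrier at ωB97M-V/def2-TZVP; on a next step of the class allow for as much. For this step too the sum came within the allowance: 5.8 kcal/mol, 0.0 kcal/mol from its barrier at ωB97M-V/def2-TZVP; with nothing added the two barriers lie 1.3 kcal/mol apart; this step is itself among the 193 steps counted.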